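`C=CC[N+:3](=[CH2:1])[O-:9].[CH2:6]=[CH2:8]`

Which bonds change when this nitrone meets ethene?

An allyl group sits on N3, next to the reacting atoms, in the reaction as drawn: `C=CC[N+:3](=[CH2:1])[O-:9].[CH2:6]=[CH2:8]>>C=CC[N:3]1[CH2:1][CH2:6][CH2:8][O:9]1`. The step drawn here, read from left to right, is a 1,3-dipolar cycloaddition of a nitrone to an alkene.

The left side holds two molecules. In the nitrone, N3 bears a formal positive charge and is doubly bonded to C1, a methylene end, while O9 is singly bonded to N3 and bears a formal negative charge. Ethene is the partner, with a double bond between its methylene carbons C6 and C8 and no substituent on either. The right side holds one neutral molecule, a saturated five-membered ring running N3, C1, C6, C8, O9 and back to N3. C1-C6 and O9-C8 are the two new bonds. C1-N3 drops to a single bond, and C6-C8 drops to a single bond.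

The energies are electronic, in the gas phase; by reaction energy is meant the difference between the separate, relaxed molecules of the two sides; one set of geometries, optimised at B3LYP-D3(BJ)/def2-SVP, serves both levels. This step's reaction energy is -27.6 kcal/mol at B3LYP/def2-SVP and -32.5 kcal/mol at B3LYP-D3(BJ)/def2-SVP: a shift of -4.9 kcal/mol. Among the 482 steps counted for this class, the median shift is -7.4 kcal/mol, with eight of ten between -9.0 kcal/mol and -6.1 kcal/mol; this step, one of those counted, lies over that span. Given a further step of the class, take 7.4 kcal/mol off its reaction energy at B3LYP/def2-SVP to estimate the one at B3LYP-D3(BJ)/def2-SVP, allowing 1.6 kcal/mol (how far the span above reaches from its median); what the margin covers is the shift's spread among the counted steps, not the error of either level. This step by the rule: -27.6 kcal/mol less 7.4 kcal/mol comes to -35.0 kcal/mol; the value computed at B3LYP-D3(BJ)/def2-SVP is -32.5 kcal/mol; 2.5 kcal/mol apart, outside the margin.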